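In `CC[C:8]#[N+:2][O-:1]` the carbon C8 bears an ethyl group and is joined to N2, which carries a formal positive charge; O1, at the other end, carries the formal negative charge. In `COC(=O)[C:4](Br)=[CH2:6]` the carbon C4 bears a bromine atom and a methyl ester group, and its partner C6 is a plain methylene end.

What must happen for these two molecules to become `CC[C:8]1=[N:2][O:1][C@@:4](Br)(C(=O)OC)[CH2:6]1`? Two bonds form: C8-C6 is a new bond, and O1-C4 is a new bond as well. As drawn, C8-N2 drops to a double bond and C6-C4 drops to a single bond. The product holds a ring of five atoms as drawn, and both the bromine atom and the ester group end up on the ring carbon next to oxygen.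

What does the saddle point look like? There the reacting atoms form a ring of five atoms, with the ester carbonyl group s-cis to the reacting C6-C4 double bond. Its geometry, like those of the minima on both sides, was optimised at B3LYP-D3(BJ)/def2-SVP in the gas phase; every other level named below is a single point on those geometries.

How high is the climb, and how does the answer depend on the level that is asked? A convention comes ahead of any number: energies are given in electronic energy at B3LYP-D3(BJ)/def2-SVP in the gas phase, unless something else is named, and a barrier is counted from the separated molecules.

What does another basis set of like size do, with the name before the slash kept? Set against B3LYP-D3(BJ)/def2-SVP, B3LYP-D3(BJ)/6-31G(d)//B3LYP-D3(BJ)/def2-SVP moves the barrier, counted from the separated molecules, by 0.9 kcal/mol, which counts as about the same, both in electronic energy in the gas phase.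

What of the triple-zeta basis set under that name? Set against B3LYP-D3(BJ)/def2-SVP, B3LYP-D3(BJ)/def2-TZVP//B3LYP-D3(BJ)/def2-SVP raises the barrier, counted from the separated molecules, by 3.0 kcal/mol, both in electronic energy in the gas phase.

And what if the basis set of the geometry stays and the other part of the name is exchanged? Set against B3LYP-D3(BJ)/def2-SVP, ωB97X-D/def2-SVP//B3LYP-D3(BJ)/def2-SVP raises the barrier, counted from the separated molecules, by 4.2 kcal/mol, both in electronic energy in the gas phase.

Which barriers stand behind these shifts? At the geometry's own level the calculation finds a 5.5 kcal/mol barrier in electronic energy above the separated molecules at B3LYP-D3(BJ)/def2-SVP in the gas phase. The single point that comes next has a 4.6 kcal/mol barrier in electronic energy above the separated molecules at B3LYP-D3(BJ)/6-31G(d)//B3LYP-D3(BJ)/def2-SVP in the gas phase. The third level yields an 8.4 kcal/mol barrier in electronic energy above the separated molecules at B3LYP-D3(BJ)/def2-TZVP//B3LYP-D3(BJ)/def2-SVP in the gas phase. The fourth level puts before the two molecules a 9.6 kcal/mol barrier in electronic energy above the separated molecules at ωB97X-D/def2-SVP//B3LYP-D3(BJ)/def2-SVP in the gas phase.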